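At the reactant end of the path, before any bond has started to change, there are two separate molecules: an amine borane and a ketone. The reaction as drawn is `[BH3-:8][NH3+:1].CC(C)OC[C:5](C)=[O:6]>>[BH2:8][NH2:1].CC(C)OC[C@@H:5](C)[OH:6]`. The step drawn here, read from left to right, is a transfer of two hydrogens from an amine borane to a carbonyl group.

Take the amine borane, `[BH3-:8][NH3+:1]`, atom by atom. Boron B8 is joined to nitrogen N1. B8 carries three hydrogens and a formal minus charge; N1 carries three hydrogens and a formal plus charge. There are no carbon groups on either atom. Keep your eye on two hydrogens: H8 on boron and H1 on nitrogen. The other two hydrogens on each atom stay where they are.

Now the ketone, `CC(C)OC[C:5](C)=[O:6]`. C5 is the carbonyl carbon and O6 is its oxygen. C5 bears no hydrogen as drawn. On one side it carries a methyl group, and on the other a methylene group. That methylene group is joined to an ether oxygen, and the ether oxygen carries an isopropyl group. O6 carries nothing besides C5.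

Four bonds to hydrogen are involved, and the drawing shows what becomes of each. H1-N1 breaks, and H1-O6 forms, so the hydrogen from nitrogen ends up on the carbonyl oxygen. B8-H8 breaks, and H8-C5 forms, so the hydrogen from boron ends up on the carbonyl carbon. C5-O6 drops to a single bond. All of this belongs to the same step as drawn.

Two molecules come out at the product end. One is `[BH2:8][NH2:1]`, in which B8 and N1 are still joined, each now with two hydrogens and neither with a formal charge. The other is the secondary alcohol `CC(C)OC[C@@H:5](C)[OH:6]`. Its C5 now bears the former H8, the hydroxyl group of O6 and the former H1, the methyl group and the methylene group. Those are four different groups, and C5 is drawn as a stereocentre. The ether side chain is unchanged from the ketone.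

A bond's progress is the share made of its change in Wiberg bond order from end to end of the path; the energies, electronic, in the gas phase, at B3LYP-D3(BJ)/def2-SVP, count from the complex of the two partners. 14.7 kcal/mol up to the saddle point, -9.4 kcal/mol from end to end of the path. At the saddle point H1-O6 measures 1.33 Å (bond order 0.32), H8-C5 measures 1.41 Å (bond order 0.39), H1-N1 measures 1.17 Å (bond order 0.58) and B8-H8 measures 1.35 Å (bond order 0.54). 37%: so far, on the mean, the four forming and breaking bonds have come at the saddle point; over 97 steps of the class, computed alike, the median is 38%, and the middle eight tenths run from 35% to 41%: this step lies inside that span. Halved at the median of their reaction energies, -15.3 kcal/mol, these steps show a median of 38% at the saddle points of the more downhill half and of 39% in the other half: within a point of each other: in this class the two halves do not part; this step is of the less downhill half. Over 87 classes computed alike the classes' saddle points lie at a median of 27% in the most downhill third of the classes, by their median reaction energies (-107.9 kcal/mol to -31.5 kcal/mol), of 39% in the middle third and of 51% in the third at the uphill end (-9.5 kcal/mol to +39.7 kcal/mol); this step's class, at -15.3 kcal/mol, stands in the middle third; for related steps textbooks know this direction, the more downhill the earlier the saddle point, as the Hammond postulate. On a next step of this step's class allow for 3 points to either side of the class's median: eight of ten or more of its steps lie within that.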